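Reactant end of the path first, where all the atoms still stand as drawn on the left. The reaction as drawn: `C/[C:2](C(=O)C(F)(F)F)=[S+:7]\[O-:3].FC(F)(F)[C:5]#[C:8]C(F)(F)F>>C[C@@:2]1(C(=O)C(F)(F)F)[S:7][O:3][C:8](C(F)(F)F)=[C:5]1C(F)(F)F`. As drawn, from left to right, this step is a 1,3-dipolar cycloaddition of a sulfine (a thiocarbonyl oxide) to an alkyne. This sulfine has two forms, and this step starts from the one with the larger group on carbon across from the oxygen; its barrier and reaction energy count from that form alone.

Start with the sulfine. C2 carries a methyl group and a carbonyl group that ends in a trifluoromethyl group, and C2 is double-bonded to S7. S7 carries the positive formal charge and is singly bonded to O3, which carries the negative one. So C2, S7 and O3 make up the three-atom chain, with C2 and O3 as its two ends. In the alkyne, C5 and C8 are joined by a triple bond, and each of them bears one trifluoromethyl group.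

On the right, C2 is bonded to C5 and O3 is bonded to C8, so two bonds form: C2-C5 and O3-C8. The drawn product is a five-membered ring, running C2, S7, O3, C8, C5 and back to C2. It holds no formal charges. C2-S7 drops to a single bond. C5-C8 is drawn triple on the left and double on the right. C2 ends up with four single bonds: to the methyl carbon, the carbonyl carbon, S7 and C5.

Three things are open: where the transition state lies, how high it stands, and how far the bond changes have come there.

For these notes, what follows is electronic energy at B3LYP-D3(BJ)/def2-SVP in the gas phase, with each barrier counted from the complex of the two partners, wherever nothing else is named. Also, by bond order is meant the Wiberg bond order in the IAO basis.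

The bonds to follow are C2-C5 and O3-C8. Where does the transition state lie, and what do C2-C5 and O3-C8 measure there? In the calculation, 42% of the way along the stretch of the path in which the bonds change, the electronic energy at B3LYP-D3(BJ)/def2-SVP in the gas phase lies 18.3 kcal/mol above the complex of the two partners; C2-C5 measures 2.37 Å (bond order 0.27), O3-C8 measures 1.98 Å (0.36). The structure at that point is s-cis: the oxygen of the non-reacting carbonyl group on C2 stands on the same side of its bond to C2 as the double bond C2-S7, and the reacting atoms form a ring of five atoms.

How high is the climb? The climb comes out as an 18.3 kcal/mol barrier in electronic energy above the complex of the two partners at B3LYP-D3(BJ)/def2-SVP in the gas phase. Next to it stands a 25.1 kcal/mol barrier in electronic energy above the complex of the two partners at ωB97M-V/def2-TZVP//B3LYP-D3(BJ)/def2-SVP in the gas phase.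

How far have the bond changes come at the transition state? Judged by how far the bond changes have come at the transition state, 30% on average (under 40% early, over 60% late), the transition state is early; the per cent of the stretch says where it lies on the way, which is another measure. The path has a single stage.

Now back to C2-C5 and O3-C8. 97% of the way along the stretch of the path in which the bonds change, the electronic energy at B3LYP-D3(BJ)/def2-SVP in the gas phase lies 26.8 kcal/mol below the complex of the two partners; C2-C5 measures 1.69 Å (bond order 0.91), O3-C8 measures 1.37 Å (1.06). The path goes on beyond the point at 97% of that stretch: the energy there is still 29.0 kcal/mol above the minimum at the product end of the path. The calculation gives a reaction energy that comes to -55.8 kcal/mol in electronic energy between the minima at the two ends of the path at B3LYP-D3(BJ)/def2-SVP in the gas phase. A basis as small as def2-SVP describes oxidised sulfur poorly. With the geometries unchanged, a better level, ωB97M-V/def2-TZVP, gives this step a reaction energy of -49.9 kcal/mol.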